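`CCc1cccc(-[c:8]2[n:4][s:6][c:1](=O)[o:2]2)c1`

An aryl ring bearing an ethyl group stands on C8 of the five-membered ring, next to N4 and O2, and a carbonyl oxygen stands on C1, between O2 and S6. The step as drawn is `CCc1cccc(-[c:8]2[n:4][s:6][c:1](=O)[o:2]2)c1>>CCc1cccc([C:8]#[N+:4][S-:6])c1.O=[C:1]=[O:2]`. The step drawn here, read from left to right, is a loss of carbon dioxide from a 1,3,4-oxathiazol-2-one to a nitrile sulfide. Two ring bonds break, C8-O2 and S6-C1. C1-O2 rises to a double bond, and C8-N4 becomes the triple bond of the nitrile sulfide. C1 and O2 leave with the carbonyl oxygen as carbon dioxide, while C8, N4 and S6 stay on the aryl ring.

From these structures the forecaster reasoned that both ring bonds would have to stretch in the same transition state. It expected the delocalization of the ring to be given up before the pi systems of the products developed. The forecaster reasoned that carbon dioxide would be a very stable product, but that the nitrile sulfide would be a high-energy partner with a weak nitrogen-sulfur linkage. It reasoned that the pi bonds gained would repay the two ring bonds lost only in part. The forecaster expected the electronic reaction energy to be uphill.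

The first question is the height of the saddle point. What follows is electronic energy at ωB97M-V/def2-TZVP on geometries from B3LYP-D3(BJ)/def2-SVP in the gas phase wherever nothing else is named, with each barrier counted from the reactant at its lowest located minimum. The calculation gives this step a barrier of 41.0 kcal/mol in electronic energy above the reactant at its lowest located minimum at ωB97M-V/def2-TZVP//B3LYP-D3(BJ)/def2-SVP in the gas phase. The blind forecast of 33.0 kcal/mol for the barrier in electronic energy above the reactant at its lowest located minimum at ωB97M-V/def2-TZVP//B3LYP-D3(BJ)/def2-SVP in the gas phase lies 8.0 kcal/mol under the calculated value.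

Across the levels of this study, keeping the structures of the saddle point and of the minima on both sides as B3LYP-D3(BJ)/def2-SVP gave them, the barrier in electronic energy above the reactant at its lowest located minimum in the gas phase is 33.5 kcal/mol at B3LYP-D3(BJ)/def2-SVP, 32.8 kcal/mol at B3LYP-D3(BJ)/def2-TZVP, 40.4 kcal/mol at PBE0-D3(BJ)/def2-TZVP, 40.3 kcal/mol at ωB97X-D/def2-TZVP and 41.0 kcal/mol at ωB97M-V/def2-TZVP. Taken one at a time, in electronic energy in the gas phase, the change from B3LYP-D3(BJ)/def2-SVP to B3LYP-D3(BJ)/def2-TZVP//B3LYP-D3(BJ)/def2-SVP moves the barrier, counted from the reactant at its lowest located minimum, by 0.7 kcal/mol, which counts as about the same. Next, in electronic energy in the gas phase, the change from B3LYP-D3(BJ)/def2-SVP to PBE0-D3(BJ)/def2-TZVP//B3LYP-D3(BJ)/def2-SVP raises the barrier, counted from the reactant at its lowest located minimum, by 6.9 kcal/mol. In the same comparison, in electronic energy in the gas phase, the change from B3LYP-D3(BJ)/def2-SVP to ωB97X-D/def2-TZVP//B3LYP-D3(BJ)/def2-SVP raises the barrier, counted from the reactant at its lowest located minimum, by 6.8 kcal/mol.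

The continuum media come last. For acetonitrile, going from the gas phase to a conductor-like polarizable continuum model of acetonitrile at B3LYP-D3(BJ)/def2-SVP, in electronic energy, lowers the barrier, counted from the reactant at its lowest located minimum, by 1.2 kcal/mol. The second model of that medium adds a further figure: going from the gas phase to the SMD (solvation model based on density) continuum model of acetonitrile at B3LYP-D3(BJ)/def2-SVP, in electronic energy, lowers the barrier, counted from the reactant at its lowest located minimum, by 1.5 kcal/mol. For toluene, going from the gas phase to a conductor-like polarizable continuum model of toluene at B3LYP-D3(BJ)/def2-SVP, in electronic energy, moves the barrier, counted from the reactant at its lowest located minimum, by 0.6 kcal/mol, which counts as about the same. The second model of toluene gives its own figure: going from the gas phase to the SMD (solvation model based on density) continuum model of toluene at B3LYP-D3(BJ)/def2-SVP, in electronic energy, moves the barrier, counted from the reactant at its lowest located minimum, by 0.9 kcal/mol, which counts as about the same.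

Now the end of the path. The step has a reaction energy in electronic energy between the minima at the two ends of the path at B3LYP-D3(BJ)/def2-SVP in the gas phase that comes to 8.4 kcal/mol. It also has a reaction energy in electronic energy between the minima at the two ends of the path at ωB97M-V/def2-TZVP//B3LYP-D3(BJ)/def2-SVP in the gas phase that comes to 17.1 kcal/mol. The products stand at a reaction energy in electronic energy between the separate, relaxed molecules of the two sides at ωB97M-V/def2-TZVP//B3LYP-D3(BJ)/def2-SVP in the gas phase that comes to 21.7 kcal/mol. The blind forecast of 8.0 kcal/mol for the reaction energy in electronic energy between the separate, relaxed molecules of the two sides at ωB97M-V/def2-TZVP//B3LYP-D3(BJ)/def2-SVP in the gas phase lies 13.7 kcal/mol under the calculated value.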